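`[N-:5]=[N+:3]=[O:9].c1cncc(C[C:2]#[CH:6])c1`

The drawing places a hydrogen on the alkyne carbon C6 and a methylene group on the alkyne carbon C2: `[N-:5]=[N+:3]=[O:9].c1cncc(C[C:2]#[CH:6])c1>>c1cncc(C[c:2]2[o:9][n:3][n:5][cH:6]2)c1`. The step drawn here, read from left to right, is a 1,3-dipolar cycloaddition of nitrous oxide to an alkyne. The nitrous oxide molecule is a chain of three atoms, N5, N3 and O9 in a row, with a formal negative charge on N5 and a formal positive charge on N3. O9 and N5 are its two ends, and each is bonded to N3 alone. The other molecule is a terminal alkyne, with a triple bond between C2 and C6. Its methylene group links C2 to a pyridine ring, at a ring carbon separated from the ring nitrogen by one further carbon. Two bonds form: O9-C2 joins the oxygen end of the chain to the substituted alkyne carbon, and N5-C6 joins the nitrogen end to the carbon that bears hydrogen. O9-N3, a double bond in the chain, drops to a single bond, and the C2-C6 triple bond drops to a double bond. The product holds a five-membered ring of C2, O9, N3, N5 and C6, and it carries no formal charges. A barrier is counted from the separated molecules; no structure was relaxed in a solvent model: each such model acts on the gas-phase geometries as they are; every barrier here is an electronic energy at B3LYP-D3(BJ)/def2-SVP. For this step a barrier of 22.9 kcal/mol in the gas phase stands beside one of 23.6 kcal/mol in a conductor-like polarizable continuum model of toluene: a change of +0.7 kcal/mol. Across the 99 steps counted in this class, eight of ten shifts lie from +0.8 kcal/mol to +1.3 kcal/mol, around a median of +1.0 kcal/mol; this step is one of the counted; it lies below that span. Where a further step of this class comes in, the class's rule gives that step's barrier in the conductor-like model of toluene as the one in the gas phase plus 1.0 kcal/mol; the margin that goes with the estimate is 0.3 kcal/mol (so far does the span reach from its median); the margin is on the shift alone, not on how true the continuum model is. With this step's own numbers the rule reads 22.9 kcal/mol plus 1.0 kcal/mol, or 23.9 kcal/mol, while the conductor-like model of toluene gives 23.6 kcal/mol, so that 0.3 kcal/mol lies between the two, inside the margin; without the 1.0 kcal/mol of the rule the gap is 0.7 kcal/mol; the margin goes by the span's longer side, so a step past the end that lies nearer the median may still be inside it.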